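Three bonds have to change in `C[O:8][C:6]CC(F)F.C[SiH:5](C)C>>C[O:8][C@H:6](CC(F)F)[Si:5](C)(C)C`: C6-Si5 and C6-H5 form, and Si5-H5 breaks. As drawn, from left to right, this step is an insertion of a singlet carbene into the Si-H bond of a hydrosilane. Two molecules stand on the left. The carbene `C[O:8][C:6]CC(F)F` has C6 as its reacting atom. As drawn, C6 carries two substituents and no hydrogen: the methoxy group, bound through O8, and a methylene group that leads on to a carbon bearing two fluorines and one hydrogen. The hydrosilane `C[SiH:5](C)C` has Si5 at its centre, with three methyl groups and H5 as its four substituents. One molecule stands on the right, `C[O:8][C@H:6](CC(F)F)[Si:5](C)(C)C`, and every atom of both reactants is found in it. H5 passes from Si5 to C6. Si5 is now bonded to C6 in the place that H5 held, and its three methyl groups make it a trimethylsilyl group on that carbon. C6 has four different substituents in the product: O8, Si5, the former H5 and the methylene carbon of the chain. It is a stereocentre, drawn with one defined configuration. The product is a methyl ether in which the carbon bound to oxygen also carries silicon. Each reaction energy is taken between the separate, relaxed molecules of the two sides; all energies are electronic energies in the gas phase; the two levels differ in how the energy is computed, not in the structures: the geometries are those of B3LYP-D3(BJ)/def2-SVP. This step's reaction energy is -68.7 kcal/mol at M06-2X/def2-TZVP and -66.9 kcal/mol at ωB97M-V/def2-TZVP; the shift is +1.8 kcal/mol. In this class, with 39 steps counted, the shift has its median at +1.9 kcal/mol; +1.4 kcal/mol to +2.4 kcal/mol holds eight of ten; this step, one of those counted, lies inside that span. Given a further step of the class, the class's rule gives that step's reaction energy at ωB97M-V/def2-TZVP as the one at M06-2X/def2-TZVP plus 1.9 kcal/mol, give or take 0.5 kcal/mol, as far as that span reaches from the median; that margin is on the change of level alone. Worked on this step, -68.7 kcal/mol plus 1.9 kcal/mol makes -66.8 kcal/mol; at ωB97M-V/def2-TZVP the calculation gives -66.9 kcal/mol, 0.1 kcal/mol away, inside the margin.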